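`C[C:4]1=[C:1](N)C[N:5](C)[C:2](N)=N1`

Four atoms, that is where I start. At the saddle point C1, C4, C2 and N5 form a ring of four atoms, and I keep my eye on that ring. The step as drawn is `C[C:4]1=[C:1](N)C[N:5](C)[C:2](N)=N1>>C[C:4]1([C:1]2(N)C[N:5]2C)N=[C:2]1N`.

I read the left side. It has one six-membered ring. C4 carries a methyl group, C1 an amino group, N5 a methyl group and C2 an amino group. C1 and C4 share a double bond, and C2 has a double bond to the ring nitrogen.

Now the right side. It has two three-membered rings. C1, N5 and the methylene carbon make one of them. C4, C2 and the ring nitrogen make the other. So I can list the changes. C2-C4 forms. N5-C1 forms. N5-C2 breaks. C1-C4 drops to a single bond.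

I fix the geometries next. The saddle point and the minima on both sides were optimised at B3LYP-D3(BJ)/def2-SVP, in gas phase. Every other level here is a single point on those geometries.

That leaves me three questions. How high is the barrier at each level? What does the reaction energy come to at each level? How far does each barrier stand from the one at the geometry's own level?

I need a convention before any number. Unless something else is named, an energy here is an electronic energy at B3LYP-D3(BJ)/def2-SVP in the gas phase, and a barrier is counted from the minimum at the reactant end of the path. My reference is a barrier in electronic energy above the minimum at the reactant end of the path at B3LYP-D3(BJ)/def2-SVP in the gas phase that comes to 91.9 kcal/mol. I keep the structures and take the single points one at a time. The next entry is a barrier in electronic energy above the minimum at the reactant end of the path at B3LYP/def2-SVP//B3LYP-D3(BJ)/def2-SVP in the gas phase that comes to 93.5 kcal/mol. I write down a barrier in electronic energy above the minimum at the reactant end of the path at M06-2X/def2-TZVP//B3LYP-D3(BJ)/def2-SVP in the gas phase that comes to 91.8 kcal/mol. The last entry is a barrier in electronic energy above the minimum at the reactant end of the path at ωB97M-V/def2-TZVP//B3LYP-D3(BJ)/def2-SVP in the gas phase that comes to 91.2 kcal/mol.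

Now I turn to the two ends of the path, in the same order. I begin with a reaction energy of 61.6 kcal/mol in electronic energy between the minima at the two ends of the path at B3LYP-D3(BJ)/def2-SVP in the gas phase. Next comes a reaction energy of 60.9 kcal/mol in electronic energy between the minima at the two ends of the path at B3LYP/def2-SVP//B3LYP-D3(BJ)/def2-SVP in the gas phase. I add a reaction energy of 53.5 kcal/mol in electronic energy between the minima at the two ends of the path at M06-2X/def2-TZVP//B3LYP-D3(BJ)/def2-SVP in the gas phase. I close this list with a reaction energy of 55.4 kcal/mol in electronic energy between the minima at the two ends of the path at ωB97M-V/def2-TZVP//B3LYP-D3(BJ)/def2-SVP in the gas phase.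

That settles the second question, and the third remains. I go back to the barriers and take the differences in the same order. Set against B3LYP-D3(BJ)/def2-SVP, B3LYP/def2-SVP//B3LYP-D3(BJ)/def2-SVP raises the barrier, counted from the minimum at the reactant end of the path, by 1.6 kcal/mol, both in electronic energy in the gas phase. I move to the next one. Set against B3LYP-D3(BJ)/def2-SVP, M06-2X/def2-TZVP//B3LYP-D3(BJ)/def2-SVP moves the barrier, counted from the minimum at the reactant end of the path, by 0.1 kcal/mol, which counts as about the same, both in electronic energy in the gas phase. One more remains. Set against B3LYP-D3(BJ)/def2-SVP, ωB97M-V/def2-TZVP//B3LYP-D3(BJ)/def2-SVP moves the barrier, counted from the minimum at the reactant end of the path, by 0.7 kcal/mol, which counts as about the same, both in electronic energy in the gas phase.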